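`C[C@H:9]([CH2:2][CH:1]=[CH2:5])[C:7](F)=[CH2:6]`

A: C9 carries a methyl group and is bonded to C7, which bears the fluorine. C6 is the methylene end on C7, C5 is the methylene end on C1, and C2 is the methylene that links C1 to C9. The reaction as drawn is `C[C@H:9]([CH2:2][CH:1]=[CH2:5])[C:7](F)=[CH2:6]>>C/[CH:9]=[C:7](\F)[CH2:6][CH2:5][CH:1]=[CH2:2]`.

B: What kind of step is this?

A: As drawn, from left to right, this step is a Cope rearrangement.

B: Which bonds does the drawing change?

A: C5-C6 forms and C2-C9 breaks. C1-C2 rises to a double bond and C9-C7 rises to a double bond. C5-C1 drops to a single bond and C7-C6 drops to a single bond. The reacting atoms form a ring of six atoms, a boat at the transition state.

B: What should one expect from those structures alone?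

A: The forecaster reasoned that the boat would be the less favourable arrangement. It expected the step to be exothermic because the new alkene would be trisubstituted and would keep the fluorine. The forecaster judged that the exothermicity and the methyl group should take a small amount off the barrier of a boat path.

B: And the balance between the two bonds?

A: The forecaster argued that the cyclic nature of the step should keep the transition state central in bond order. It expected C2-C9 to change before C5-C6. It reasoned that the methyl on C9 and the adjacent fluoroalkene should weaken C2-C9, while C5-C6 would join two unactivated terminal carbons. The forecaster thought the process would be concerted, with a single stage and no intermediate.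

B: Now the calculation. On what terms do we read it?

A: The setting, unless another is named: electronic energy, B3LYP-D3(BJ)/def2-SVP, the gas phase, with a barrier measured from the minimum at the reactant end of the path. Also, by bond order is meant the Wiberg bond order in the IAO basis, by charge the IAO charge.

B: Where does the transition state lie?

A: The transition state lies at 50% of the stretch of the path in which the bonds change.

B: What do C5-C6 and C2-C9 look like at that point?

A: 50% of the way along the stretch of the path in which the bonds change, the electronic energy at B3LYP-D3(BJ)/def2-SVP in the gas phase lies 36.3 kcal/mol above the minimum at the reactant end of the path; C5-C6 measures 2.19 Å (bond order 0.41), C2-C9 measures 2.17 Å (0.41).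

B: How high is the climb at the two levels?

A: The climb comes out as a 42.8 kcal/mol barrier in electronic energy above the minimum at the reactant end of the path at ωB97M-V/def2-TZVP//B3LYP-D3(BJ)/def2-SVP in the gas phase. Beside it stands a 36.3 kcal/mol barrier in electronic energy above the minimum at the reactant end of the path at B3LYP-D3(BJ)/def2-SVP in the gas phase. The blind forecast of 36.0 kcal/mol for the barrier in electronic energy above the minimum at the reactant end of the path at B3LYP-D3(BJ)/def2-SVP in the gas phase turned out 0.3 kcal/mol too low, which counts as a hit.

B: How far have C5-C6 and C2-C9 travelled at the saddle point?

A: The blind forecast that the transition state would be central holds: at the transition state the two forming and breaking bonds stand, on average, at 49% of their change in bond order; under 40% counts as early and over 60% as late, so it is central; the per cent of the stretch measures something else, the place on the way.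

B: And the sequence of those two bonds?

A: The blind forecast that C2-C9 would change before C5-C6 along the path has the numbers leaning for it: the bond orders at the transition state put C2-C9 ahead, further broken than C5-C6 is formed, though not by enough on every measure for a firm call.

B: What of the path as a whole?

A: The forecast that the path would run in one stage holds: along the path the bonds change in one stage.

B: Toward the far side, what do C5-C6 and C2-C9 measure?

A: 96% of the way along the stretch of the path in which the bonds change, the electronic energy at B3LYP-D3(BJ)/def2-SVP in the gas phase lies 15.4 kcal/mol above the minimum at the reactant end of the path; C5-C6 measures 1.67 Å (bond order 0.90), C2-C9 measures 2.59 Å (0.04). The path goes on beyond the point at 96% of that stretch: the energy there is still 17.9 kcal/mol above the minimum at the product end of the path. The calculation gives a -2.5 kcal/mol reaction energy in electronic energy between the minima at the two ends of the path at B3LYP-D3(BJ)/def2-SVP in the gas phase.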